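Which bonds have to be made and broken in `COC(OC)[N:3]([SiH3:2])[C:9](C)=[O:4]>>COC(OC)/[N:3]=[C:9](\C)[O:4][SiH3:2]`?

The bond to make is Si2-O4, and the bond to break is Si2-N3. The step drawn here, read from left to right, is a 1,3-shift of a silyl group from nitrogen to oxygen.

Start from the left side, and read it atom by atom. The reactant is an amide whose nitrogen, N3, carries no hydrogen and has three partners. One partner is Si2, a silicon bearing three hydrogens. Another is C9, the carbonyl carbon. The third is a carbon bearing one hydrogen and two methoxy groups. C9 bears a methyl group, and it is double-bonded to O4, which has no other partner on this side.

Now the right side. The product is a silyl imidate, an isomer of the reactant. O4 stands between C9 and Si2, with a single bond to each. N3 has two partners here: C9 and the carbon with the two methoxy groups. N3-C9 rises to a double bond. C9-O4 drops to a single bond. Both molecules are neutral and hold no ring.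

Reaction energies are differences between the reactant and the product, each at its lowest located minimum; the geometries come from B3LYP-D3(BJ)/def2-SVP and stay the same at both levels; all energies are electronic energies in the gas phase. This step's reaction energy reads 6.7 kcal/mol at B3LYP-D3(BJ)/def2-SVP and 4.5 kcal/mol at B3LYP-D3(BJ)/def2-TZVP: a shift of -2.2 kcal/mol. Among the 198 steps counted for this class, the shift has its median at -1.7 kcal/mol; -2.3 kcal/mol to -1.5 kcal/mol holds eight of ten; among those counted, this step lies inside that span. For a further step of this class, the estimate of the reaction energy at B3LYP-D3(BJ)/def2-TZVP is the value at B3LYP-D3(BJ)/def2-SVP less 1.7 kcal/mol, give or take 0.6 kcal/mol (how far the span above reaches from its median); such a margin covers the move from one level to the other and says nothing of the error left at the second. On this step: 6.7 kcal/mol less 1.7 kcal/mol gives 5.0 kcal/mol, where B3LYP-D3(BJ)/def2-TZVP gives 4.5 kcal/mol, 0.5 kcal/mol away, inside the margin.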